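`[CuH:1]<-1<-2(<-[CH:3](=[CH2:4]2)Cn2c(n3c(c(nc3CC)C)cn2)=O)<-[P](C)(CC[P]1(C)C)C`

Start with what touches the copper: the hydrogen H1, the alkene carbons C3 and C4, and a pair of phosphorus atoms that form a five-membered ring with Cu1. C4 is a terminal methylene. C3 carries a methylene group that leads to a ring nitrogen of a fused ring system, and that system bears a carbonyl, a methyl and an ethyl. In the starting form, the fused system has no bond to the metal. Here is the step: `[CuH:1]<-1<-2(<-[CH:3](=[CH2:4]2)Cn2c(n3c(c(nc3CC)C)cn2)=O)<-[P](C)(CC[P]1(C)C)C>>[Cu:1]<-1([CH2:4][CH2:3]Cn2c(=O)n3c(cn2)c(C)nc3CC)<-[P](CC[P]1(C)C)(C)C`

In the starting complex Cu1 bears bis(dimethylphosphino)ethane. Arrows mark ligand atoms that lend electrons to the metal, and arrows from neighbouring carbons stand for one side-on hold. The step is an insertion of an alkene into a copper-hydrogen bond that leaves copper on the end carbon. As drawn, C3-H1 forms while Cu1-H1 and Cu1-C3 break. Both phosphorus atoms stay on the copper in the end form, C4 keeps its bond to Cu1, and the fused ring system comes through the step unchanged. Coordinates and energies are those of the neural network potential OrbMol v2; the potential was trained to reproduce ωB97M-V/def2-TZVPD, and geometries and energies carry a correction from a small network, which learned at that level from related steps but from none that leave copper on the end carbon. All three points were calculated with paired spins, as a singlet.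

Two matters remain open in the drawing. Which way round does the alkene add to the copper and its hydrogen? The direction of addition was set by the drawing and not found by the calculation, and the direction with Cu1 on C3 is not covered here. Does the hydride go to the alkene before it goes to any other group of the molecule? Whether the hydride would take another group of the molecule first was not examined.

Now take the shape, with the bonds at the moving hydrogen first. Cu1-H1 is 1.58 Å at the outset and 1.62 Å at the top, and C3-H1 is 1.65 Å at the top. Then look at the copper and the alkene pair. At the outset Cu1-C3 is 2.15 Å, at the top 2.10 Å, and C3-C4 is 1.36 Å at the outset and 1.42 Å at the top. No bond lengths are given for the end, as too few were checked.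

Now the energies. The scale is gas-phase electronic energy, from the starting form. The hydrogen transfer needs a climb of 10.1 kcal/mol to the saddle point. One initial conformer underlies the barrier. The step ends 15.3 kcal/mol below its start, and the end form then faces a barrier that comes to 25.4 kcal/mol for the way back. Electronic energies contain no zero-point energy, and a hydrogen moves in this step.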